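`CC(C)CCC[S@H+:4][SiH2-:7]`

S4-H4 and Si7-H4 are the two bonds to track in `CC(C)CCC[S@H+:4][SiH2-:7]>>CC(C)CCC[S:4][SiH3:7]`. S4-H4 breaks, Si7-H4 forms, and H4 ends up on silicon. On the left, S4 carries a formal plus charge and Si7 a formal minus charge, and Si7 holds two hydrogens. On the right, both atoms are formally neutral and Si7 holds three hydrogens. The alkyl chain on sulfur is drawn alike on both sides.

The step drawn here, read from left to right, is a shift of a hydrogen from sulfur to silicon in the Lewis adduct of a silylene with a single thiol molecule, the second half of the insertion into the S-H bond, computed in the gas phase.

Open questions for when I come back to this: how high is the saddle point between these two ends, from which starting point is it counted, and how far does the number move with the method and the medium? One saddle point can carry several correct barriers, so I need to pin down the convention before quoting any of them. The setting, unless another is named: electronic energy, ωB97M-V/def2-TZVP//B3LYP-D3(BJ)/def2-SVP, the gas phase, with a barrier measured from the reactant at its lowest located minimum.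

Counted that way, the calculation gives a barrier of 19.6 kcal/mol above the reactant at its lowest located minimum, in electronic energy at ωB97M-V/def2-TZVP//B3LYP-D3(BJ)/def2-SVP in the gas phase.

Now the starting point. The minimum at the reactant end of the path is a zero of its own. Counting from that minimum, the same saddle point comes with a barrier of 18.9 kcal/mol above the minimum at the reactant end of the path, in electronic energy at ωB97M-V/def2-TZVP//B3LYP-D3(BJ)/def2-SVP in the gas phase.

Next, the level of theory, with the geometries left untouched and only the energy method swapped. Keeping the structures of the saddle point and of the minima on both sides as B3LYP-D3(BJ)/def2-SVP gave them, the barrier in electronic energy above the reactant at its lowest located minimum in the gas phase is 15.8 kcal/mol at B3LYP-D3(BJ)/def2-SVP, 18.1 kcal/mol at B3LYP-D3(BJ)/6-31G(d), 17.4 kcal/mol at M06-2X/6-311+G(d,p), 17.5 kcal/mol at ωB97X-D/6-311+G(d,p) and 19.6 kcal/mol at ωB97M-V/def2-TZVP.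

Each of these also has a shift against the geometry's own level, so I'll note them one at a time. Going from B3LYP-D3(BJ)/def2-SVP to B3LYP-D3(BJ)/6-31G(d)//B3LYP-D3(BJ)/def2-SVP, in electronic energy in the gas phase, raises the barrier, counted from the reactant at its lowest located minimum, by 2.3 kcal/mol. In the next case, going from B3LYP-D3(BJ)/def2-SVP to M06-2X/6-311+G(d,p)//B3LYP-D3(BJ)/def2-SVP, in electronic energy in the gas phase, raises the barrier, counted from the reactant at its lowest located minimum, by 1.6 kcal/mol. The third one reads alongside it: going from B3LYP-D3(BJ)/def2-SVP to ωB97X-D/6-311+G(d,p)//B3LYP-D3(BJ)/def2-SVP, in electronic energy in the gas phase, raises the barrier, counted from the reactant at its lowest located minimum, by 1.7 kcal/mol.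

The continuum media go at the end of these notes, toluene and then acetonitrile. At B3LYP-D3(BJ)/def2-SVP, in electronic energy, a conductor-like polarizable continuum model of toluene in place of the gas phase raises the barrier, counted from the reactant at its lowest located minimum, by 2.4 kcal/mol. With the other toluene model, at B3LYP-D3(BJ)/def2-SVP, in electronic energy, the SMD (solvation model based on density) continuum model of toluene in place of the gas phase raises the barrier, counted from the reactant at its lowest located minimum, by 1.8 kcal/mol. Moving on to acetonitrile, at B3LYP-D3(BJ)/def2-SVP, in electronic energy, a conductor-like polarizable continuum model of acetonitrile in place of the gas phase raises the barrier, counted from the reactant at its lowest located minimum, by 4.6 kcal/mol. With its second model, at B3LYP-D3(BJ)/def2-SVP, in electronic energy, the SMD (solvation model based on density) continuum model of acetonitrile in place of the gas phase raises the barrier, counted from the reactant at its lowest located minimum, by 4.2 kcal/mol.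

That leaves where the step leads, with H4 on silicon. The path shows a reaction energy that comes to -43.6 kcal/mol between the minima at the two ends of the path, in electronic energy at B3LYP-D3(BJ)/def2-SVP in the gas phase. The calculation finds a reaction energy that comes to -44.7 kcal/mol between the minima at the two ends of the path, in electronic energy at ωB97M-V/def2-TZVP//B3LYP-D3(BJ)/def2-SVP in the gas phase.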